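`C[O:2][C:8](C)(C)/[N:1]=[CH:5]/O`

What has to be made and broken between O2, C5 and C8 in this reaction: `C[O:2][C:8](C)(C)/[N:1]=[CH:5]/O>>C[O:2][CH:5](O)[N:1]=[C:8](C)C`? This step is classed by the bonds that change in it: a carbon-oxygen bond forms, a carbon-oxygen bond breaks, a carbon-nitrogen single bond becomes a double bond and a carbon-nitrogen double bond becomes a single bond; the other members are steps that start from one molecule, taken from a public data set and computed anew, that share this pattern. The class takes in which changing bonds share an atom and leaves out all else in a structure; in size the members go up to 9 non-hydrogen atoms.

Read the labels and you have it: C5-O2 forms and C8-O2 breaks. And the two bonds to nitrogen? C5-N1 drops to a single bond, and C8-N1 rises to a double bond.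

Now look at what you start from. The reactant `C[O:2][C:8](C)(C)/[N:1]=[CH:5]/O` is one open-chain molecule with no formal charge on any atom. N1 stands in the middle of the chain, joined to C8 by a single bond and to C5 by a double bond. What does C8 carry? Two methyl groups, O2 and N1, with no hydrogen on it. O2 is the oxygen of a methoxy group, and C5 bears one hydrogen and a hydroxyl group. How are the reacting atoms linked? In a row: O2 to C8, C8 to N1, N1 to C5. The new bond joins the two ends of that row, and at the saddle point these atoms form a ring of four atoms. What is new in the product `C[O:2][CH:5](O)[N:1]=[C:8](C)C`? The methoxy group stands on C5, which now bears that group, the hydroxyl group, its hydrogen and N1, and C8 bears its two methyl groups and the double bond to N1.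

Measured from the minimum at the reactant end of the path, the two barriers share one level, B3LYP-D3(BJ)/def2-SVP, which also gave geometries and harmonic frequencies; the gas counts as ideal, 1 atm, 298.15 K; in this class one molecule passes through the saddle point. To the electronic barrier are added the changes in zero-point energy and thermal enthalpy and the entropy term, which is minus the temperature times the change in entropy. This step's barrier goes from 53.0 kcal/mol in electronic energy to 50.3 kcal/mol in free energy: by -2.7 kcal/mol. -0.4 kcal/mol is the entropy term by itself: translation and nearly all rotation of the single molecule carry through to the saddle point unchanged. The class is counted over 66 steps: their median correction is -1.5 kcal/mol, and four in five of them fall between -2.9 kcal/mol and -0.5 kcal/mol; the step told here lies inside that range. To estimate a further step of this class, take 1.5 kcal/mol off its electronic barrier and expect to be within 1.4 kcal/mol, as for at least four in five counted steps. Tried on this step: 53.0 kcal/mol with 1.5 kcal/mol taken off comes to 51.5 kcal/mol; the calculation gives 50.3 kcal/mol: 1.2 kcal/mol off, inside the margin.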